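`C[N+:1](=[CH2:7])[N-:6]C(=O)c1ccccc1.FC(F)(F)[C:2]#[CH:3]`

You have two bonds to make here, C7-C2 and N6-C3, and you can find the atoms of both in this reaction: `C[N+:1](=[CH2:7])[N-:6]C(=O)c1ccccc1.FC(F)(F)[C:2]#[CH:3]>>C[N:1]1[CH2:7][C:2](C(F)(F)F)=[CH:3][N:6]1C(=O)c1ccccc1`. As drawn, from left to right, this step is a 1,3-dipolar cycloaddition of an azomethine imine to an alkyne.

What are the two molecules? On the left you have `[CH2:7]=[N+:1](C)[N-:6]C(=O)c1ccccc1`, the azomethine imine. Its three reacting atoms are C7, N1 and N6, in that sequence along the chain. C7 is a methylene end, double-bonded to N1. N1 carries a methyl group and the formal positive charge. N6 carries the formal negative charge and a benzoyl group, joined through its carbonyl carbon. The partner is `[CH:3]#[C:2]C(F)(F)F`, a terminal alkyne: C2 bears the trifluoromethyl group, and C3 bears one hydrogen.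

Which end bonds to which? As drawn, the methylene end C7 bonds to C2, the carbon with the trifluoromethyl group, and N6 bonds to C3, the carbon with the hydrogen. And the bonds already there? C7-N1 drops to a single bond, and C2-C3, a triple bond in the alkyne, is a double bond in the product.

What is new in `C[N:1]1[CH2:7][C:2](C(F)(F)F)=[CH:3][N:6]1C(=O)c1ccccc1`? You now have a five-membered ring of N1, C7, C2, C3 and N6, and neither nitrogen carries a formal charge.

The two barriers told here count from the separated molecules; in this class two molecules meet at the saddle point; all at B3LYP-D3(BJ)/def2-SVP in the gas phase, the geometries and harmonic frequencies too. The energy that vibrations keep at absolute zero, the zero-point energy, differs between starting point and saddle point: that difference is added to the electronic barrier. This step has an electronic barrier of 2.0 kcal/mol; with zero-point energy it stands at 2.8 kcal/mol: a correction of +0.8 kcal/mol. The class is counted over 65 steps: their median correction is +1.0 kcal/mol, and four in five of them fall between +0.7 kcal/mol and +1.2 kcal/mol; the step told here lies inside that range. The rule to carry over: electronic barrier plus 1.0 kcal/mol gives the barrier with zero-point energy, within 0.3 kcal/mol for at least four in five counted steps. Here: 3.0 kcal/mol by the sum, 2.8 kcal/mol by the calculation: 0.2 kcal/mol apart, inside the margin.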